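Read the groups at the reacting atoms straight off the drawing: `C/[N:3]=[C:9](\C)[O:4][c:8]1cccc(-c2ccoc2)c1>>C[N:3]([C:9](C)=[O:4])[c:8]1cccc(-c2ccoc2)c1`. The step drawn here, read from left to right, is a Chapman rearrangement. On the left stands `C/[N:3]=[C:9](\C)[O:4][c:8]1cccc(-c2ccoc2)c1`, an aryl imidate. N3 carries a methyl group and is double-bonded to C9. C9 carries a second methyl group and is single-bonded to O4, and O4 links C9 to C8. C8 is a carbon of a benzene ring, and both ring positions next to it carry only hydrogen. One carbon further round, meta to C8, the benzene ring carries a five-membered furan ring, joined through a furan carbon that has no bond of its own to the furan oxygen. On the right stands `C[C:9](=[O:4])[N:3](C)[c:8]1cccc(-c2ccoc2)c1`, an amide in which N3 is bonded to three carbons: its methyl carbon, the ring carbon C8 and the carbonyl carbon C9. Reactant and product are isomers, and neither side shows a formal charge. The new bond is C8-N3, and C8-O4 breaks in the same step. C8 passes from O4 to N3. O4-C9 rises to a double bond, and C9-N3 drops to a single bond. The reacting atoms N3, O4, C8 and C9 make up the whole of the change as drawn.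

A solvent model enters by single points alone, on the geometries optimised in the gas phase; one level serves throughout, B3LYP-D3(BJ)/def2-SVP, and the energies are electronic; each barrier stands above the reactant at its lowest located minimum. This step's barrier stands at 40.7 kcal/mol in the gas phase and at 37.3 kcal/mol in a conductor-like polarizable continuum model of acetonitrile, and the shift is -3.4 kcal/mol. Taking the 151 counted steps of the class together, the median shift of the barrier is -2.1 kcal/mol; eight of ten lie between -3.5 kcal/mol and -1.1 kcal/mol; this step belongs to those counted and lies within that span. If a further step of this class is in question, take 2.1 kcal/mol off its barrier in the gas phase to estimate the one in the conductor-like model of acetonitrile, the margin being 1.4 kcal/mol, the span's greatest distance from the median; the margin takes up the spread of the shift: how near a continuum model comes to a real solvent is another matter; at 1.4 kcal/mol the margin is over half of the median's 2.1 kcal/mol: the rule says which way the barrier shifts rather than how far. For the step at hand, 40.7 kcal/mol less 2.1 kcal/mol gives 38.6 kcal/mol; in the conductor-like model of acetonitrile the calculation finds 37.3 kcal/mol, so that 1.3 kcal/mol lies between the two, inside the margin; with nothing taken off the gap would be 3.4 kcal/mol.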